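The bonds to be made and broken can be read from `CCC[C:7]#[N+:1][CH-:4]/[C:6](C)=[N:3]/CC>>CCC[c:7]1[n:1][cH:4][c:6](C)[n:3]1CC`. As drawn, from left to right, this step is a ring closure of a C-imidoyl nitrile ylide to an imidazole. One bond forms, C7-N3, and no drawn bond breaks. The reactant `CCC[C:7]#[N+:1][CH-:4]/[C:6](C)=[N:3]/CC` is an open chain with formal charges of opposite sign on neighbouring atoms: N1 carries the positive charge, and C4, which bears one hydrogen, carries the negative charge. At one end of the chain stands C7, triply bonded to N1 and bearing a propyl group. At the other end stands N3, which bears an ethyl group and is doubly bonded to C6. C6 also bears a methyl group and is joined to C4. The chain runs C7, N1, C4, C6, N3, so joining its two ends gives a ring. In the product `CCC[c:7]1[n:1][cH:4][c:6](C)[n:3]1CC`, the new C7-N3 bond closes a neutral five-membered ring. C7-N1 drops to a double bond, C6-N3 drops to a single bond, and C4-C6 rises to a double bond. Barriers from the reactant at its lowest located minimum, in electronic energy, in the gas phase, on geometries optimised at B3LYP-D3(BJ)/def2-SVP. 2.2 kcal/mol at M06-2X/def2-TZVP, 0.9 kcal/mol at ωB97M-V/def2-TZVP: this step's barrier moves by -1.3 kcal/mol between the two. In its class 77 steps are computed alike, median move -1.3 kcal/mol; eight of ten of those steps lie between -1.8 kcal/mol and +0.8 kcal/mol: this step lies inside that span. Here the allowance outweighs the class's median move, -1.3 kcal/mol; take what M06-2X/def2-TZVP gives for the barrier of a next step computed alike, add the class's median, and the result estimates the ωB97M-V/def2-TZVP barrier within an allowance of 2.1 kcal/mol: in eight of ten cases or more a counted step stayed within the allowance. If nothing is added, this step's barrier at M06-2X/def2-TZVP is 1.3 kcal/mol off the one at ωB97M-V/def2-TZVP; the sum with the median is 0.9 kcal/mol, 0.0 kcal/mol the distance left: within the allowance. The 77 steps counted do not include this step.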